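We start with the ring of five reacting atoms in which the bonds change, and we put the step on the board beside it: `C1CC1[N+:2](=[CH2:9])[O-:4].C/[CH:6]=[CH:5]/C>>C[C@H:6]1[CH2:9][N:2](C2CC2)[O:4][C@@H:5]1C`. The ring runs C9, N2, O4, C5, C6 and back to C9. In one partner N2 carries a positive formal charge, a three-membered carbon ring and a double bond to C9, and O4 carries the negative charge. In the other partner C5 and C6 share a double bond, and each bears a methyl group. The step drawn here, read from left to right, is a 1,3-dipolar cycloaddition of a nitrone to an alkene. C9-C6 is a new bond, and O4-C5 is a new bond that closes the ring of the product. C9-N2 drops to a single bond, and C6-C5 drops to a single bond.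

How high is the barrier of this step? What becomes of that number as we change the kind of energy, and what becomes of it as we change the point from which we count?

We fix our terms here: energies are given in electronic energy at ωB97M-V/def2-TZVP//B3LYP-D3(BJ)/def2-SVP in the gas phase and a barrier is counted from the separated molecules, unless something else is named. The calculation gives the step an 18.5 kcal/mol barrier in electronic energy above the separated molecules at ωB97M-V/def2-TZVP//B3LYP-D3(BJ)/def2-SVP in the gas phase. Zero-point energy is the first thing we bring in, and the step then has a 20.1 kcal/mol barrier in electronic energy with zero-point energy above the separated molecules at ωB97M-V/def2-TZVP//B3LYP-D3(BJ)/def2-SVP in the gas phase. Enthalpy comes next, with a 19.3 kcal/mol barrier in enthalpy above the separated molecules at ωB97M-V/def2-TZVP//B3LYP-D3(BJ)/def2-SVP in the gas phase. Free energy in its harmonic form brings a 32.4 kcal/mol barrier in free energy (harmonic, 1 atm) above the separated molecules at ωB97M-V/def2-TZVP//B3LYP-D3(BJ)/def2-SVP in the gas phase.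

The treatment of low modes after Grimme gives each vibration an entropy between that of a harmonic oscillator and that of a free rotor, closer to the rotor the softer the vibration, while zero-point energy and enthalpy stay harmonic. With this treatment the step shows a 32.8 kcal/mol barrier in free energy (low modes after Grimme, 1 atm) above the separated molecules at ωB97M-V/def2-TZVP//B3LYP-D3(BJ)/def2-SVP in the gas phase. The standard state is our last switch, and the step then has a 30.9 kcal/mol barrier in free energy (low modes after Grimme, 1 M) above the separated molecules at ωB97M-V/def2-TZVP//B3LYP-D3(BJ)/def2-SVP in the gas phase. The same switch on the harmonic treatment gives a 30.5 kcal/mol barrier in free energy (harmonic, 1 M) above the separated molecules at ωB97M-V/def2-TZVP//B3LYP-D3(BJ)/def2-SVP in the gas phase.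

From where do we count? Each barrier up to now starts at the separated molecules. The two partners also form a complex, a minimum of its own at the reactant end of the path. That minimum is the other zero, and the step has a 19.9 kcal/mol barrier in electronic energy above the complex of the two partners at ωB97M-V/def2-TZVP//B3LYP-D3(BJ)/def2-SVP in the gas phase. The same zero carries a 22.8 kcal/mol barrier in free energy (low modes after Grimme, 1 M) above the complex of the two partners at ωB97M-V/def2-TZVP//B3LYP-D3(BJ)/def2-SVP in the gas phase.

Where does the step lead? The step has a -29.1 kcal/mol reaction energy in electronic energy between the minima at the two ends of the path at ωB97M-V/def2-TZVP//B3LYP-D3(BJ)/def2-SVP in the gas phase. It also has a -24.0 kcal/mol reaction energy in electronic energy between the minima at the two ends of the path at B3LYP-D3(BJ)/def2-SVP in the gas phase.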